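`C1CC[C:7]([C:2](C2OCCO2)=[O:9])=[C:1]([CH3:5])C1`

Start with what sits on the atoms that will matter. You have a six-membered carbocycle with a ring double bond, C1-C7. C1 carries a methyl group, C5, and C7 carries a carbonyl carbon, C2. That carbon holds the oxygen O9 and a five-membered ring with two oxygens in it. Here is the reaction as drawn: `C1CC[C:7]([C:2](C2OCCO2)=[O:9])=[C:1]([CH3:5])C1>>C1CC/[C:7](=[C:2](\C2OCCO2)[OH:9])[C:1](=[CH2:5])C1`.

What has to change? The H5-C5 bond breaks and the H5-O9 bond forms. In the same step C5-C1 rises to a double bond, C7-C2 rises to a double bond, C1-C7 drops to a single bond and C2-O9 drops to a single bond. As drawn, from left to right, this step is a [1,5] sigmatropic shift of hydrogen from a methyl group, cis to the carbonyl group, to the oxygen of an enone or enal, giving a dienol.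

What should all that cost you? The forecaster reasoned that a strong carbon-hydrogen bond at the methyl group had to break with only partial compensation from the forming oxygen-hydrogen bond. It reasoned that bending the hydrogen over to the oxygen would add to the cost. The forecaster concluded that the step would be intrinsically slow.

And the far end of the step? The forecaster reasoned that an enol would normally lie above its keto form. It thought that conjugation of the new double bond with the exocyclic methylene would recover a little. It judged that the exocyclic methylene would be a less stable alkene than the ring alkene it would replace. The forecaster concluded that the product would lie uphill of the reactant.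

Now to the calculation. What follows is electronic energy at ωB97M-V/def2-TZVP on geometries from B3LYP-D3(BJ)/def2-SVP in the gas phase, with each barrier counted from the reactant at its lowest located minimum, wherever nothing else is named. How high is the saddle point? The calculation gives a 33.1 kcal/mol barrier above the reactant at its lowest located minimum, in electronic energy at ωB97M-V/def2-TZVP//B3LYP-D3(BJ)/def2-SVP in the gas phase. On that height, the blind forecast of 38.0 kcal/mol for the barrier in electronic energy above the reactant at its lowest located minimum at ωB97M-V/def2-TZVP//B3LYP-D3(BJ)/def2-SVP in the gas phase turned out 4.9 kcal/mol too high.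

Keep the structures and change the method: what happens to the number? One set of structures, the saddle point and the minima on both sides as optimised at B3LYP-D3(BJ)/def2-SVP, gives a barrier in electronic energy above the reactant at its lowest located minimum in the gas phase of 29.5 kcal/mol at B3LYP-D3(BJ)/def2-SVP, 33.3 kcal/mol at B3LYP-D3(BJ)/6-31G(d), 30.5 kcal/mol at B3LYP-D3(BJ)/def2-TZVP, 33.2 kcal/mol at M06-2X/6-311+G(d,p) and 33.1 kcal/mol at ωB97M-V/def2-TZVP. Now take the method that built the geometries as your yardstick. With B3LYP-D3(BJ)/def2-SVP as the reference, B3LYP-D3(BJ)/6-31G(d)//B3LYP-D3(BJ)/def2-SVP gives a barrier, counted from the reactant at its lowest located minimum, that is 3.8 kcal/mol higher, in electronic energy in the gas phase. With B3LYP-D3(BJ)/def2-SVP as the reference, M06-2X/6-311+G(d,p)//B3LYP-D3(BJ)/def2-SVP gives a barrier, counted from the reactant at its lowest located minimum, that is 3.7 kcal/mol higher, in electronic energy in the gas phase.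

Where does the step lead you? This step has a 10.5 kcal/mol reaction energy between the minima at the two ends of the path, in electronic energy at ωB97M-V/def2-TZVP//B3LYP-D3(BJ)/def2-SVP in the gas phase. It also has a 10.5 kcal/mol reaction energy between the reactant and the product, each at its lowest located minimum, in electronic energy at ωB97M-V/def2-TZVP//B3LYP-D3(BJ)/def2-SVP in the gas phase. The same step carries an 11.7 kcal/mol reaction energy between the minima at the two ends of the path, in electronic energy at B3LYP-D3(BJ)/def2-SVP in the gas phase. The blind forecast of 10.0 kcal/mol for the reaction energy in electronic energy between the reactant and the product, each at its lowest located minimum at ωB97M-V/def2-TZVP//B3LYP-D3(BJ)/def2-SVP in the gas phase turned out 0.5 kcal/mol too low, which counts as a hit.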